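What path does the step `COC(=O)C[C:2](=[CH2:8])[CH2:5][N+:7](C)(C)[O-:3]>>COC(=O)C[C:2]([CH2:8][O:3][N:7](C)C)=[CH2:5]` take from its reactant end to its product end, and how do its bonds change along the way?

C8-O3 has to be made and C5-N7 has to be broken. The reactant is an amine oxide: N7 carries two methyl groups, the formal positive charge and O3, and O3 carries the formal negative charge. N7 is joined to the methylene carbon C5, C5 is joined to C2, and C2 is joined by a double bond to the methylene end C8. C2 also bears the side chain with the methyl ester group, which is drawn alike on both sides. O3, N7, C5, C2 and C8 are linked in that sequence in the reactant, so the new bond joins the two ends of this chain. In the product, O3 is bonded to both N7 and C8, and N7 has kept its two methyl groups. The double bond changes place as well: C2-C5 rises to a double bond and C8-C2 drops to a single bond.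

The step drawn here, read from left to right, is a [2,3]-Meisenheimer rearrangement of an allylic amine oxide.

The drawing alone leaves the path itself open: how high the barrier stands, where the transition state lies, and in what sequence the two bonds change.

Here the level is B3LYP-D3(BJ)/def2-SVP in the gas phase, energies are told in electronic energy and a barrier is measured from the minimum at the reactant end of the path, save where something else is named. The charges are IAO charges and the bond orders are of Wiberg's kind, in the IAO basis.

The atoms to watch are C8 and O3 on one side, and C5 and N7 on the other. The point at 1% of the stretch of the path in which the bonds change has an electronic energy at B3LYP-D3(BJ)/def2-SVP in the gas phase of 2.8 kcal/mol above the minimum at the reactant end of the path, with 2.84 Å for C8-O3 (bond order 0.03), 1.61 Å for C5-N7 (0.81).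

Where does the transition state lie? The transition state comes at 52% of the stretch of the path in which the bonds change. How far have the bond changes come there? Judged by how far the bond changes have come at the transition state, 46% on average (under 40% early, over 60% late), the transition state is central; the per cent of the stretch says where it lies on the way, which is another measure. And which of C8-O3 and C5-N7 has come further at that point? At the transition state, C8-O3 is less advanced than C5-N7.

How high is the climb from the reactant end to the transition state? The calculation gives a 9.1 kcal/mol barrier at B3LYP-D3(BJ)/def2-SVP in the gas phase, in electronic energy, above the minimum at the reactant end of the path. Beside it stands a 20.6 kcal/mol barrier at ωB97M-V/def2-TZVP//B3LYP-D3(BJ)/def2-SVP in the gas phase, in electronic energy, above the minimum at the reactant end of the path.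

Do C5-N7 and C8-O3 change together, or one after the other? Along the path C8-O3 lags behind C5-N7. C5-N7 is half changed at 42% of the stretch of the path in which the bonds change, and C8-O3 is half changed at 66% of that stretch. The path runs in one stage.

Beyond the transition state, the same four atoms C8, O3, C5 and N7 remain the ones to watch. The point at 75% of the stretch of the path in which the bonds change has an electronic energy at B3LYP-D3(BJ)/def2-SVP in the gas phase of 5.4 kcal/mol above the minimum at the reactant end of the path, with 1.82 Å for C8-O3 (bond order 0.62), 2.40 Å for C5-N7 (0.16). The point at 75% of that stretch is not the path's end: its energy stands 24.2 kcal/mol above the minimum at the product end of the path. The calculation finds a -18.8 kcal/mol reaction energy at B3LYP-D3(BJ)/def2-SVP in the gas phase, in electronic energy, between the minima at the two ends of the path.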